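Can you walk me through this step, bond by bond: `C[C:3](C)(c1ccc(Br)cc1)[C:9](=[O:4])[N-:7][Br:6]>>C[C:3](C)(c1ccc(Br)cc1)[N:7]=[C:9]=[O:4].[Br-:6]`?

C3-N7 has to form, while C3-C9 and N7-Br6 have to break. Read the left side of the arrow slowly. N7 bears the negative charge and holds Br6. C9 stands between C3 and N7, with O4 double-bonded to it. C3 carries two methyl groups and a benzene ring with a bromine on its para carbon. On the right side, that ring bromine is still in place, C3 is bonded to N7, and C9-N7 rises to a double bond. O4 stays on C9, and C9 ends up bonded to N7 and O4 alone. Br6 has left as a bromide ion and takes the negative charge with it, and the organic product is neutral as drawn. So C3, with its methyl groups and its ring, changes its partner from C9 to N7.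

The step drawn here, read from left to right, is a Hofmann rearrangement of an N-haloamide anion to an isocyanate and a halide ion.

The drawing shows the two ends and says nothing about the way between them. To follow that way with numbers, we need two conventions. Unless something else is named, an energy here is an electronic energy at B3LYP-D3(BJ)/ma-def2-SVP (with p functions on hydrogen) in a conductor-like polarizable continuum model of water and a barrier is counted from the minimum at the reactant end of the path; the geometries were optimised in that medium too. Bond orders are Wiberg bond orders in the IAO basis and charges are IAO charges. The path has a single stage.

Now to the open questions. Where on the way does the transition state lie? The transition state comes at 31% of the stretch of the path in which the bonds change. And how far have the bond changes come at that spot? Judged by how far the bond changes have come at the transition state, 42% on average (under 40% early, over 60% late), the transition state is central; the per cent of the stretch says where it lies on the way, which is another measure.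

Now keep your eye on C3, C9, N7 and Br6. In the calculation, at 31% of the stretch of the path in which the bonds change, the electronic energy at B3LYP-D3(BJ)/ma-def2-SVP (with p functions on hydrogen) in a conductor-like polarizable continuum model of water is 14.4 kcal/mol above the minimum at the reactant end of the path, with C3-N7 at 2.28 Å (bond order 0.19), C3-C9 at 1.87 Å (0.47), N7-Br6 at 2.49 Å (0.37).

How high is this climb? The climb comes out as a 14.4 kcal/mol barrier above the minimum at the reactant end of the path, in electronic energy at B3LYP-D3(BJ)/ma-def2-SVP (with p functions on hydrogen) in a conductor-like polarizable continuum model of water. Beside it stands a 20.6 kcal/mol barrier above the minimum at the reactant end of the path, in electronic energy at ωB97M-V/def2-TZVP//B3LYP-D3(BJ)/ma-def2-SVP (with p functions on hydrogen) in a conductor-like polarizable continuum model of water.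

Do the two bonds at N7 change together or one after the other? Along the path N7-Br6 changes before C3-N7. Which of the two has come further at the transition state? N7-Br6 is further along than C3-N7 at the transition state. And how far along the stretch has each drawn bond made its change? N7-Br6 has made half of its change by 27% of the stretch of the path in which the bonds change; C3-C9 has made half of its change by 32% of that stretch; C3-N7 has made half of its change by 62% of that stretch.

Now look once more at the atoms C3, C9, N7 and Br6. At 98% of the stretch of the path in which the bonds change, the electronic energy at B3LYP-D3(BJ)/ma-def2-SVP (with p functions on hydrogen) in a conductor-like polarizable continuum model of water is 28.2 kcal/mol below the minimum at the reactant end of the path, with C3-N7 at 1.53 Å (bond order 0.84), C3-C9 at 2.24 Å (0.04), N7-Br6 at 3.24 Å (0.01).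

The path goes on beyond the point at 98% of that stretch: the energy there is still 18.4 kcal/mol above the minimum at the product end of the path. The calculation gives a reaction energy that comes to -46.6 kcal/mol between the minima at the two ends of the path, in electronic energy at B3LYP-D3(BJ)/ma-def2-SVP (with p functions on hydrogen) in a conductor-like polarizable continuum model of water.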